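Study notes on what "the barrier" means for one saddle point. The step as drawn: `CCC[C:2]#[N+:5][S-:1].c1coc([CH:7]=[O:8])n1>>CCC[C:2]1=[N:5][S:1][O:8][C@@H:7]1c1ncco1`. C2 carries a propyl chain and has a triple bond to N5. N5 holds the formal positive charge, and S1, bonded to N5, holds the formal negative one. C7 is an aldehyde carbon with an oxazole ring on it, and O8 is its carbonyl oxygen. Reading across to the product, C2-C7 and S1-O8 are the new bonds. C7-O8 drops to a single bond. C2-N5 is triple on the left and double on the right. The product holds a new five-membered ring with nitrogen, sulfur and oxygen in it.

As drawn, from left to right, this step is a 1,3-dipolar cycloaddition of a nitrile sulfide to a carbonyl group. This way round is one of two ways in which these two partners could add; calculation alone does not settle which way such partners take in an experiment.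

So, for this one saddle point: how high is it? How far does the number move from one kind of energy to the next? And from where is it counted?

Baseline for these notes: the setting, unless another is named: electronic energy, ωB97M-V/def2-TZVP//B3LYP-D3(BJ)/def2-SVP, the gas phase, with a barrier measured from the separated molecules. The calculation places the saddle point at a barrier of 14.1 kcal/mol above the separated molecules, in electronic energy at ωB97M-V/def2-TZVP//B3LYP-D3(BJ)/def2-SVP in the gas phase.

Now the kinds of energy, one at a time. Zero-point energy is the opening correction, and the step then has a barrier of 15.1 kcal/mol above the separated molecules, in electronic energy with zero-point energy at ωB97M-V/def2-TZVP//B3LYP-D3(BJ)/def2-SVP in the gas phase. The enthalpy of activation is the difference in enthalpy between the transition state and the starting molecules. Here the step shows a barrier of 14.5 kcal/mol above the separated molecules, in enthalpy at ωB97M-V/def2-TZVP//B3LYP-D3(BJ)/def2-SVP in the gas phase. Free energy comes after that, and the computed value is a barrier of 28.2 kcal/mol above the separated molecules, in free energy (harmonic, 1 atm) at ωB97M-V/def2-TZVP//B3LYP-D3(BJ)/def2-SVP in the gas phase. Treating the low modes differently gives a barrier of 29.1 kcal/mol above the separated molecules, in free energy (low modes after Grimme, 1 atm) at ωB97M-V/def2-TZVP//B3LYP-D3(BJ)/def2-SVP in the gas phase. Then the standard state changes, for both treatments. The harmonic one comes to a barrier of 26.3 kcal/mol above the separated molecules, in free energy (harmonic, 1 M) at ωB97M-V/def2-TZVP//B3LYP-D3(BJ)/def2-SVP in the gas phase. The Grimme one comes to a barrier of 27.2 kcal/mol above the separated molecules, in free energy (low modes after Grimme, 1 M) at ωB97M-V/def2-TZVP//B3LYP-D3(BJ)/def2-SVP in the gas phase.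

All of these count from the separated molecules. There is a second place to start the count. The same saddle point then stands at a barrier of 21.0 kcal/mol above the complex of the two partners, in electronic energy at ωB97M-V/def2-TZVP//B3LYP-D3(BJ)/def2-SVP in the gas phase. The last free-energy treatment, recounted this way, comes to a barrier of 23.1 kcal/mol above the complex of the two partners, in free energy (low modes after Grimme, 1 M) at ωB97M-V/def2-TZVP//B3LYP-D3(BJ)/def2-SVP in the gas phase.

Next question: how far apart do the two zeros lie? Counted from the complex of the two partners the barrier in electronic energy at B3LYP-D3(BJ)/def2-SVP in the gas phase is 9.2 kcal/mol higher than counted from the separated molecules. One caution: in a basis of this size each partner borrows the other's basis functions once the two are close, which lowers the complex and the transition state by a few kcal/mol against the separated molecules (basis-set superposition).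

Last, where the step leads. The path closes on a reaction energy of -4.1 kcal/mol between the minima at the two ends of the path, in electronic energy at B3LYP-D3(BJ)/def2-SVP in the gas phase. The calculation also has a reaction energy of -17.6 kcal/mol between the minima at the two ends of the path, in electronic energy at ωB97M-V/def2-TZVP//B3LYP-D3(BJ)/def2-SVP in the gas phase.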